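The labels on `C(N(c1[c:8]ncnc1N1CCNCC1)C(=O)c1csc(N2Cc3c(C2=O)cc(cc3)OC)n1)[CH:1]=[CH2:2]>>c1(ncn[c:8]2c1N(C(c1csc(N3C(c4c(C3)ccc(OC)c4)=O)n1)=O)C[CH:1][CH2:2]2)N1CCNCC1` name the bonds at stake. C2-C8 forms, and no bond breaks. C2-C1 drops to a single bond. As drawn, the step is an attack of an aryl radical on an allyl group that makes a six-membered ring. In the reactant, C8 is the pyrimidine ring carbon that carries the unpaired electron. Its ring neighbours are a ring nitrogen and the carbon bearing the amide nitrogen. The next carbon around the ring carries a piperazine ring, and the amide carbonyl group is joined to a thiazole ring. The amide nitrogen also carries the allyl group, in which C2 is the terminal carbon and C1 the inner alkene carbon. In the product, the unpaired electron is drawn on C1, and C2 is a methylene group between C1 and C8. How far apart are C2 and C8 at the saddle point? And how long is C2-C1 there, set beside the reactant and the product? For the new bond, the optimised structures have a C2-C8 distance of 2.28 Å at the saddle point and C2-C8 at 1.50 Å in the path's last minimum. For the alkene bond, they have C2-C1 at 1.32 Å at the reactant end, C2-C1 at 1.35 Å at the saddle and C2-C1 at 1.49 Å at the path's end. What remains is the energy of the step. For the energies, barriers count from the starting minimum, in gas-phase electronic energy. A neural network potential named OrbMol v2 provided energies and structures. For the ring closure, the calculation gives a barrier that comes to 7.0 kcal/mol. The step carries a -36.0 kcal/mol reaction energy from one end of the path to the other. The path was traced from one starting conformer. The potential stands in for ωB97M-V with def2-TZVPD.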